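A: Start with the rings of `Cn1nc[c:3]([C:4](=[O:1])[N:7]2[CH2:6]C([CH2:2]2)Oc2cncc(N3C(c4ccc(Cl)cc4C3(C)C)=O)c2)[cH:5]1`, case A. A methylated pyrazole carries the carbonyl carbon C4 at C3, and C4 sits on N7 of a four-membered azetidine ring. An ether oxygen on the far azetidine carbon leads to a pyridine, which holds a chlorinated isoindolinone through its lactam nitrogen.

B: Beside it stands `c1cc(ccc1F)-n1nnc(c1COc1nc2c([CH2:8][N:9]([C:13]([CH3:10])=[O:12])[CH2:11]2)cc1)C`, case B. A methylated triazole bearing a fluorophenyl group is joined through a methyleneoxy bridge to a pyridine, and that pyridine is fused to a five-membered ring holding N9. An acetyl group sits on N9: C13 with its oxygen O12 and its methyl C10.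

A: At the moving part both drawings show a carbonyl carbon on a ring nitrogen, and that nitrogen also holds two ring methylene groups. In each the step is a turn around the bond from carbon to nitrogen in a tertiary amide.

B: The differences there are plain. C4 holds the pyrazole carbon C3 and N7 lies in the four-membered ring, while C13 holds the methyl C10 and N9 lies in the five-membered ring. C11 is bonded to the pyridine carbon beside the ring nitrogen, C8 to the other fusion carbon. These molecules differ in more than the groups beside the axis.

A: Now to the calculation. The coordinates and energies come from OrbMol v2, a neural network potential.

B: Take case A. The measure is gas-phase electronic energy, from the starting form. The path crosses a saddle point 12.3 kcal/mol above the start for case A. One starting conformer of each molecule was followed.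

A: The second minimum of case A sits 2.2 kcal/mol above the first. That end form faces a barrier of 10.1 kcal/mol for the way back of case A.

B: Which atoms change sides?

A: C2 and C6 of case A trade places: C2 is on the side of O1 in the form it leaves, C6 in the form it reaches. The drawing makes C2 and C6 of case A equivalent: the two ends differ only in how the rest is folded.

B: And the angles along the way?

A: The dihedral angle O1-C4-N7-C6 of case A reads 50° at the saddle point, against about 155° in the form it leaves and about -20° in the form it reaches. The torsion O1-C4-N7-C2 of case A goes from about 20° in the form it leaves to -51° at the transition state and to about -145° in the form it reaches. At the saddle point both groups on N7 of case A lean toward O1, one on each face of the carbonyl plane.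

B: What happens at the nitrogen and its bonds?

A: C4-N7 of case A moves from 1.36 Å through 1.44 Å at the saddle point to 1.37 Å. The total of the bond angles around N7 of case A is 350° in the form it leaves, about 320° at the transition state and 343° in the form it reaches. In the form it leaves C4-C3 of case A is 1.48 Å, at the transition state 1.46 Å, in the form it reaches 1.47 Å. C4-O1 of case A is 1.22 Å in the form it leaves, 1.21 Å at the saddle and 1.22 Å in the form it reaches. The departure from flat about C3-C4 of case A reads about 0° at the saddle, against about 0° in the form it leaves and about 20° in the form it reaches.

B: A word on where the energies come from. OrbMol v2 imitates ωB97M-V/def2-TZVPD.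

A: Turn to the acetyl compound. Its path demands a 17.7 kcal/mol barrier for case B. End minus start of case B is 0.0 kcal/mol, too little to call one the lower.

B: Who changes place there?

A: The side of O12 of case B is held by C11 in the form it leaves and by C8 in the form it reaches. At the transition state C11 and C8 of case B straddle the carbonyl plane and lean toward O12. In the form it leaves the dihedral angle O12-C13-N9-C8 of case B is about 175°, at the saddle point 61°, in the form it reaches about 0°. The torsion O12-C13-N9-C11 of case B goes from about 0° in the form it leaves to -61° at the transition state and to about 180° in the form it reaches.

B: And its bonds?

A: At the saddle point C13-N9 of case B comes to 1.44 Å; it is 1.36 Å in the form it leaves and 1.36 Å in the form it reaches. In the form it leaves the sum of the three bond angles at N9 of case B is 360°, at the saddle point about 335°, in the form it reaches 360°. C13-C10 of case B reads 1.50 Å in the transition structure, against 1.51 Å in the form it leaves and 1.51 Å in the form it reaches. In the form it leaves C13-O12 of case B is 1.22 Å, at the saddle point 1.20 Å, in the form it reaches 1.22 Å.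

B: One limit of the search belongs here. Each molecule has one computed saddle point here, and others may exist.

A: Now set the two paths side by side. The barrier of case B is 5.4 kcal/mol higher than that of case A.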